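As drawn, `CC(=O)[CH:1]=[N+:4]=[N-:2].CC[CH:9]=[C:6](C)C>>CC[C@@H:9]1[C@@H:1](C(C)=O)[N:4]=[N:2][C:6]1(C)C` puts an acetyl group and one hydrogen on C1 of the diazo compound. C1 is joined to N4, and N4 to the terminal nitrogen N2. On the alkene, C9 carries an ethyl group and one hydrogen, while C6 carries two methyl groups. The step drawn here, read from left to right, is a 1,3-dipolar cycloaddition of a diazo compound to an alkene. Two bonds form, C1-C9 and N2-C6. C1-N4 and C9-C6 each drop to a single bond. The product is a ring of five atoms.

How high should the barrier be? The forecaster reasoned that the acetyl group would lower the accepting orbital of the dipole and help the interaction with the alkene. It argued that forming a bond at a carbon with two methyl groups would cost energy. It also expected the conjugation of the acetyl group with the dipole to be lost as C1 pyramidalizes. Both costs should push the barrier up against a simple unsubstituted case. For the overall energy, the forecaster reasoned that turning two pi bonds into two sigma bonds should release energy. It thought that the lost stabilisation from the acetyl group would keep the release below that of the parent reaction.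

Unless something else is named, barriers are counted from the separated molecules and given in electronic energy, in the gas phase, at ωB97M-V/def2-TZVP//B3LYP-D3(BJ)/def2-SVP. The calculation arrives at a barrier of 20.1 kcal/mol at ωB97M-V/def2-TZVP//B3LYP-D3(BJ)/def2-SVP in the gas phase, in electronic energy, above the separated molecules. As to the height of the saddle point, the blind forecast of 22.0 kcal/mol for the barrier in electronic energy above the separated molecules at ωB97M-V/def2-TZVP//B3LYP-D3(BJ)/def2-SVP in the gas phase lies 1.9 kcal/mol over the calculated value and counts as a hit.

Zero-point energy is the vibrational energy that a molecule keeps even in its lowest vibrational state. Including it gives a barrier of 21.4 kcal/mol at ωB97M-V/def2-TZVP//B3LYP-D3(BJ)/def2-SVP in the gas phase, in electronic energy with zero-point energy, above the separated molecules. Enthalpy brings a barrier of 20.8 kcal/mol at ωB97M-V/def2-TZVP//B3LYP-D3(BJ)/def2-SVP in the gas phase, in enthalpy, above the separated molecules. The step to free energy yields a barrier of 35.2 kcal/mol at ωB97M-V/def2-TZVP//B3LYP-D3(BJ)/def2-SVP in the gas phase, in free energy (harmonic, 1 atm), above the separated molecules. Treating the low modes after Grimme leads to a barrier of 35.4 kcal/mol at ωB97M-V/def2-TZVP//B3LYP-D3(BJ)/def2-SVP in the gas phase, in free energy (low modes after Grimme, 1 atm), above the separated molecules. A change of standard state then gives a barrier of 33.3 kcal/mol at ωB97M-V/def2-TZVP//B3LYP-D3(BJ)/def2-SVP in the gas phase, in free energy (harmonic, 1 M), above the separated molecules. With the low modes after Grimme in that same standard state, the value is a barrier of 33.5 kcal/mol at ωB97M-V/def2-TZVP//B3LYP-D3(BJ)/def2-SVP in the gas phase, in free energy (low modes after Grimme, 1 M), above the separated molecules.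

So far every count has begun at the separated molecules. The two partners also form a complex, and this minimum is a starting point of its own. From there the computed climb is a barrier of 25.2 kcal/mol at ωB97M-V/def2-TZVP//B3LYP-D3(BJ)/def2-SVP in the gas phase, in electronic energy, above the complex of the two partners. The same zero in free energy yields a barrier of 29.2 kcal/mol at ωB97M-V/def2-TZVP//B3LYP-D3(BJ)/def2-SVP in the gas phase, in free energy (harmonic, 1 M), above the complex of the two partners. Counted from the complex of the two partners the barrier in electronic energy at B3LYP-D3(BJ)/def2-SVP in the gas phase is 6.6 kcal/mol higher than counted from the separated molecules. One caution: in a basis of this size each partner borrows the other's basis functions once the two are close, which lowers the complex and the transition state by a few kcal/mol against the separated molecules (basis-set superposition).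

The path ends in the ring. The step has a -28.3 kcal/mol reaction energy at ωB97M-V/def2-TZVP//B3LYP-D3(BJ)/def2-SVP in the gas phase, in electronic energy, between the minima at the two ends of the path. The geometry level gives a -20.0 kcal/mol reaction energy at B3LYP-D3(BJ)/def2-SVP in the gas phase, in electronic energy, between the minima at the two ends of the path. The separated species show a -34.5 kcal/mol reaction energy at ωB97M-V/def2-TZVP//B3LYP-D3(BJ)/def2-SVP in the gas phase, in electronic energy, between the separate, relaxed molecules of the two sides. The blind forecast of -27.0 kcal/mol for the reaction energy in electronic energy between the separate, relaxed molecules of the two sides at ωB97M-V/def2-TZVP//B3LYP-D3(BJ)/def2-SVP in the gas phase lies 7.5 kcal/mol over the calculated value.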